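Look at the drawing with me before you think about any energy. The ring of `CC[C:6]1=[CH:5][CH2:2][N:7]=[N:1][C@H:9]1c1ccccc1` has six members. What sits beside the two nitrogens? On one side you find C9, which carries a phenyl group and one hydrogen. On the other side you find C2, a plain methylene. C6, the neighbour of C9, carries an ethyl group and is double-bonded to C5.

Now write the step out in full: `CC[C:6]1=[CH:5][CH2:2][N:7]=[N:1][C@H:9]1c1ccccc1>>CC/[C:6]([CH:5]=[CH2:2])=[CH:9]\c1ccccc1.[N:7]#[N:1]`.

The step drawn here, read from left to right, is a retro-Diels-Alder loss of dinitrogen from a 3,6-dihydropyridazine to a diene.

Which bonds have to go? Two break, C2-N7 and C9-N1. C5-C6 drops to a single bond, C2-C5 and C6-C9 each rise to a double bond, and N1-N7 rises to a triple bond.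

So what do you have to ask? How high is the saddle point on this path? What happens to that figure when you change the kind of energy? And from which point do you count it?

We begin with one convention: barriers are counted from the reactant at its lowest located minimum; unless something else is named they are given in electronic energy, in the gas phase, at ωB97M-V/def2-TZVP//B3LYP-D3(BJ)/def2-SVP. On that footing the calculation finds a barrier of 12.1 kcal/mol in electronic energy above the reactant at its lowest located minimum at ωB97M-V/def2-TZVP//B3LYP-D3(BJ)/def2-SVP in the gas phase.

Now bring in the vibrations, one kind of energy at a time. What happens with zero-point energy? You get a barrier of 10.1 kcal/mol in electronic energy with zero-point energy above the reactant at its lowest located minimum at ωB97M-V/def2-TZVP//B3LYP-D3(BJ)/def2-SVP in the gas phase. Go on to enthalpy, and you have a barrier of 10.3 kcal/mol in enthalpy above the reactant at its lowest located minimum at ωB97M-V/def2-TZVP//B3LYP-D3(BJ)/def2-SVP in the gas phase. Free energy comes next, and the harmonic treatment gives a barrier of 9.9 kcal/mol in free energy (harmonic, 1 atm) above the reactant at its lowest located minimum at ωB97M-V/def2-TZVP//B3LYP-D3(BJ)/def2-SVP in the gas phase.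

What about the soft vibrations? The treatment of low modes after Grimme gives each vibration an entropy between that of a harmonic oscillator and that of a free rotor, closer to the rotor the softer the vibration, while zero-point energy and enthalpy stay harmonic. With this treatment you have a barrier of 9.9 kcal/mol in free energy (low modes after Grimme, 1 atm) above the reactant at its lowest located minimum at ωB97M-V/def2-TZVP//B3LYP-D3(BJ)/def2-SVP in the gas phase.

And the standard state? Switch it, and the harmonic treatment gives a barrier of 9.9 kcal/mol in free energy (harmonic, 1 M) above the reactant at its lowest located minimum at ωB97M-V/def2-TZVP//B3LYP-D3(BJ)/def2-SVP in the gas phase. The treatment after Grimme then gives a barrier of 9.9 kcal/mol in free energy (low modes after Grimme, 1 M) above the reactant at its lowest located minimum at ωB97M-V/def2-TZVP//B3LYP-D3(BJ)/def2-SVP in the gas phase.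

Now the starting point. Only one molecule reacts here, so you have no partners to bring together. The path has a start of its own, though, and counting from there you find a barrier of 12.0 kcal/mol in electronic energy above the minimum at the reactant end of the path at ωB97M-V/def2-TZVP//B3LYP-D3(BJ)/def2-SVP in the gas phase.

Where does the step lead?

The step shows a reaction energy of -32.2 kcal/mol in electronic energy between the minima at the two ends of the path at B3LYP-D3(BJ)/def2-SVP in the gas phase.

It shows a reaction energy of -35.5 kcal/mol in electronic energy between the minima at the two ends of the path at ωB97M-V/def2-TZVP//B3LYP-D3(BJ)/def2-SVP in the gas phase.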